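Each reactant here is a three-atom chain of carbon, carbon and oxygen joined by two double bonds, with a methyl group and a hydrogen on the terminal carbon. The reaction as drawn is `C[CH:4]=[C:1]=O.C[CH:7]=[C:5]=O>>C[C@@H:4]1[C:1](=O)[C@H:7](C)[C:5]1=O`. The step drawn here, read from left to right, is a [2+2] cycloaddition of two ketenes to a cyclobutane-1,3-dione.

Both reactants are the same molecule, methylketene, `CC=C=O`, and the labels tell the two copies apart. In one copy, C4 bears the methyl group and one hydrogen and is doubly bonded to C1, and C1 carries a double bond to oxygen. In the other copy, C7 bears the methyl group and one hydrogen and is doubly bonded to C5, and C5 carries a double bond to oxygen. The four labelled carbons fall into two kinds: C4 and C7 each hold a methyl group, while C1 and C5 each hold an oxygen.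

Two bonds form, and each joins the methyl-bearing carbon of one molecule to the oxygen-bearing carbon of the other: C4-C5 is a new bond, and C1-C7 is a new bond. C4-C1 drops to a single bond, and C7-C5 drops to a single bond. The two carbon-oxygen double bonds stay as drawn, and the product holds every atom of both reactants. What is new in the product, `C[C@@H:4]1[C:1](=O)[C@H:7](C)[C:5]1=O`, is a ring of four carbon atoms running C4, C1, C7, C5. Its ketone groups stand at C1 and C5, across the ring from each other, and C4 and C7 each bear a methyl group and a hydrogen and are drawn as stereocentres with a defined configuration.

Gas phase, electronic energies, barriers from the separated molecules; the geometries come from B3LYP-D3(BJ)/def2-SVP. This step's barrier reads 11.3 kcal/mol at B3LYP-D3(BJ)/def2-SVP and 13.7 kcal/mol at B3LYP-D3(BJ)/def2-TZVP, a move by +2.4 kcal/mol. Eight of ten of the 99 steps of its class computed alike show a move between +1.7 kcal/mol and +4.0 kcal/mol, with a median of +3.0 kcal/mol: this step lies inside that span. For a next step of this class computed alike: add the class's median to the barrier at B3LYP-D3(BJ)/def2-SVP and allow for 1.3 kcal/mol: so near the sum came to the barrier at B3LYP-D3(BJ)/def2-TZVP in eight of ten or more of these steps. For this step the sum is 14.3 kcal/mol and the barrier at B3LYP-D3(BJ)/def2-TZVP 13.7 kcal/mol: 0.6 kcal/mol apart, within the allowance.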